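What does this step do to its bonds, and how far does its barrier depend on the kind of calculation behind it?

Start with what is drawn, `C=[C:7]1[C:5](=O)C[C:4](C)=[C:9]1O>>C=[C:7]=[C:9](O)[C:4]1(C)C[C:5]1=O`: C4 carries a methyl group, C9 a hydroxyl group, C5 a ketone oxygen, and C7 a methylene end joined to it by a double bond. Steps of two public data sets, computed anew, with the same pattern of forming, breaking and order-changing bonds between the same elements make up its class.

The reactant is a ring of five carbon atoms. Walking round it from C7, you meet C5, an unlabelled ring methylene group, C4 and C9, and C9 is bonded back to C7. C4 and C9 share the ring's double bond. C7 stands between the ketone carbon C5 and the hydroxyl-bearing C9, and its methylene end lies outside the ring. C4 and C5 have no bond between them in the reactant; the ring methylene group stands between them.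

Four bonds change in this step. C5-C7 breaks, which parts the ketone carbon from the carbon with the methylene end. C5-C4 forms, which joins the ketone carbon to the methyl-bearing carbon across the ring. C9-C4 drops to a single bond. C9-C7 rises to a double bond. At the saddle point, the reacting atoms C4, C5, C7 and C9 form a ring of four atoms.

The product, `C=[C:7]=[C:9](O)[C:4]1(C)C[C:5]1=O`, has a new three-membered ring made of C4, C5 and the methylene group, with the ketone at C5. C4 now bears the methyl group and C9 as well as its two ring bonds. Outside the ring, C7 bears two double bonds, one to its methylene end and one to C9, which keeps the hydroxyl group.

Counted from the minimum at the reactant end of the path: electronic energies, gas phase, geometries from B3LYP-D3(BJ)/def2-SVP throughout. +0.8 kcal/mol: by so much this step's barrier moves from M06-2X/def2-TZVP, 90.5 kcal/mol, to ωB97M-V/def2-TZVP, 91.3 kcal/mol. The class's own record, 808 steps computed alike: a median move of +0.4 kcal/mol, eight of ten from -1.1 kcal/mol to +2.2 kcal/mol: this step lies inside that span. Between M06-2X/def2-TZVP and ωB97M-V/def2-TZVP the class's median move is small, +0.4 kcal/mol: on a next step of this class computed alike it is the allowance that counts: 1.8 kcal/mol around the barrier at M06-2X/def2-TZVP with the median added, as in eight of ten or more of these steps. On this step itself 90.5 kcal/mol with the median added gives 90.9 kcal/mol, 0.4 kcal/mol from the 91.3 kcal/mol at ωB97M-V/def2-TZVP: within that allowance; without the median added the miss is 0.8 kcal/mol; this step is one of the 808 steps counted.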